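`C=CC[N+:8](=[CH2:4])[O-:5].N#C/[CH:9]=[CH:2]\C#N>>C=CC[N:8]1[CH2:4][C@@H:9](C#N)[C@@H:2](C#N)[O:5]1`

`CC[N+:8](=[CH2:4])[O-:5].N#C/[CH:9]=[CH:2]\C#N>>CC[N:8]1[CH2:4][C@H:9](C#N)[C@H:2](C#N)[O:5]1`

As drawn, from left to right, either reaction is a 1,3-dipolar cycloaddition of a nitrone to an alkene.

The allyl member and the ethyl member share one alkene partner and one nitrone core. In both, the partner is an alkene whose carbons C9 and C2 each carry one hydrogen and one cyano group, the two cyano groups drawn on the same side of the C9-C2 double bond. The nitrone in both has a methylene end, C4, double-bonded to the positively charged nitrogen N8, and N8 also bears the negatively charged oxygen O5. In both reactions two bonds form: C4-C9 and O5-C2. C4-N8 drops to a single bond, C9-C2 drops to a single bond, and no bond breaks as drawn. The one change lies in the group on N8: an allyl group in the allyl member, an ethyl group in the ethyl member. N8 belongs to the reacting nitrone and forms no new bond itself, and the carbons of the group on it take no part in the bonds that form. The carbon-carbon double bond of the allyl group stands unchanged in its product. Each product is an isoxazolidine, a saturated ring of five atoms running N8, C4, C9, C2, O5, with a cyano group on C9, another on C2, and the allyl or ethyl group on N8.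

The barriers are told at B3LYP-D3(BJ)/def2-SVP, in the gas phase, all of them; no lower barrier is named where the two lie within 1.0 kcal/mol; a barrier means, for both members, the height above the separated molecules; both kinds of energy are asked on one set of geometries, optimised at B3LYP-D3(BJ)/def2-SVP, with the harmonic frequencies from there; to get the zero-point-corrected energy, the harmonic vibrations' zero-point energy is added to the electronic energy. Each member's transition state is the exo one; the endo paths are not compared here. The allyl member comes to a barrier of 2.2 kcal/mol in electronic energy, the ethyl member to one of 3.6 kcal/mol; the gap is 1.4 kcal/mol, and the lower barrier is the allyl member's. For the allyl member the barrier in the zero-point-corrected energy is 3.7 kcal/mol, for the ethyl member it is 5.0 kcal/mol, a gap of 1.3 kcal/mol with the allyl member as the lower. Going from electronic energy to the zero-point-corrected energy, the barrier of the allyl member moves by +1.5 kcal/mol, that of the ethyl member by +1.4 kcal/mol; the gap, the ethyl member's barrier less the allyl member's, goes from +1.4 kcal/mol to +1.3 kcal/mol: a move of 0.1 kcal/mol. Among 161 counted pairs that 208 reactions of the class form, by size, the median move is 1.6 kcal/mol for a barrier and 0.2 kcal/mol for a gap, and eight gaps of ten move by 0.4 kcal/mol or less; among the 97 pairs with a called gap in electronic energy the order is the same in the zero-point-corrected energy for 88, the other way round for none and too close to call for 9; this pair is among those counted. When a further pair of the class is taken up, the gap in electronic energy carries over to the zero-point-corrected energy as it is, within 0.4 kcal/mol in eight cases of ten; against a gap's 0.2 kcal/mol, a barrier's own median move is 1.6 kcal/mol: twice as much or more; the 0.4 kcal/mol comes from the spread of the gaps' moves and holds nothing of the error of the harmonic treatment. With 0.1 kcal/mol, the move of this pair's gap lies within the 0.4 kcal/mol that eight of ten keep; the pair's order holds: the allyl member has the lower barrier in electronic energy and in the zero-point-corrected energy.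

How often such an estimate holds was counted on some computed cases of the class; for further cases it may hold less often.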